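The bonds to make and break are named by the labels in `CN(C)[C:4](=[CH2:3])[CH2:7][S@@+:8](C)[CH2-:6]>>CN(C)[C:4]([CH2:3][CH2:6][S:8]C)=[CH2:7]`: C3-C6 forms and C7-S8 breaks. The step drawn here, read from left to right, is a [2,3]-sigmatropic rearrangement of an allylic sulfonium or ammonium ylide. The reactant, `[CH2:3]=[C:4]([CH2:7][S@+:8]([CH2-:6])C)N(C)C`, is overall neutral and carries two formal charges: the positive one on S8 and the negative one on C6, a methylene carbon. S8 also bears a methyl group and is bonded to C7, a methylene carbon attached to C4. C4 carries a dimethylamino group and is double-bonded to C3, a terminal methylene carbon. The product, `[CH2:7]=[C:4]([CH2:3][CH2:6][S:8]C)N(C)C`, has no formal charges and is a methyl thioether: S8 is uncharged, and a two-carbon chain of C6 and C3 links it to C4. C3-C4 drops to a single bond, and C4-C7 rises to a double bond, with C7 as the terminal methylene carbon. At the transition state, C3, C4, C7, S8 and C6 form a ring of five atoms. One set of geometries, optimised at B3LYP-D3(BJ)/def2-SVP, serves both levels; the energies are electronic, in the gas phase; reaction energies are differences between the reactant and the product, each at its lowest located minimum. For this step the calculation gives a reaction energy of -56.2 kcal/mol at B3LYP-D3(BJ)/def2-SVP and of -50.4 kcal/mol at B3LYP-D3(BJ)/def2-TZVP: the reaction energy shifts by +5.8 kcal/mol. Over 43 counted steps of this class, shifts run from +1.6 kcal/mol to +6.2 kcal/mol in eight cases of ten, with a median of +5.6 kcal/mol; among those counted, this step lies inside that span. For a further step in this class, its reaction energy at B3LYP-D3(BJ)/def2-SVP plus 5.6 kcal/mol stands for the one at B3LYP-D3(BJ)/def2-TZVP, give or take 4.0 kcal/mol, as far as that span reaches from the median; the margin tells how well the one level can stand in for the other in this class, not how accurate either is. Worked on this step, -56.2 kcal/mol plus 5.6 kcal/mol makes -50.6 kcal/mol; at B3LYP-D3(BJ)/def2-TZVP the calculation gives -50.4 kcal/mol; the two values lie 0.2 kcal/mol apart, inside the margin.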